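Which ring of atoms carries the bond changes in `CC(=O)O[C:4]([CH:6]=[CH2:7])=[CH2:9].C[N:5]=[O:8]>>CC(=O)O[C:4]1=[CH:6][CH2:7][O:8][N:5](C)[CH2:9]1`, and what becomes of each bond in it? As drawn, from left to right, this step is a hetero-Diels-Alder reaction of a diene with a heterodienophile.

The ring has six atoms: C4, C6, C7, O8, N5 and C9. Four of them come from `[CH2:7]=[CH:6][C:4](=[CH2:9])OC(C)=O`, an acetate ester whose carbon chain runs C9, C4, C6, C7, with double bonds at C9-C4 and C6-C7. The other two come from `C[N:5]=[O:8]`, nitrosomethane, with its double bond N5-O8. The product side holds one molecule, `CC(=O)O[C:4]1=[CH:6][CH2:7][O:8][N:5](C)[CH2:9]1`, a ring of six atoms in which oxygen and nitrogen are neighbours. Two bonds are new there: C9-N5 forms between the methylene end C9 and the nitrogen, and C7-O8 forms between the methylene end C7 and the oxygen. No bond between ring atoms is gone. C9-C4 drops to a single bond, C6-C7 drops to a single bond, and N5-O8 drops to a single bond. C4-C6 rises to a double bond. The acetoxy group stands on C4, the carbon next to C9, and the methyl group stands on N5. The transition state in the calculation is the endo one, with methyl as the reference group.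

Throughout this class two molecules become one; a reaction energy here is the product side's energy less the reactant side's, taken between the separate, relaxed molecules of the two sides; a single level serves throughout, B3LYP-D3(BJ)/def2-SVP in the gas phase, for geometries and harmonic frequencies too. This step has an electronic reaction energy of -34.4 kcal/mol; with zero-point energy it stands at -28.9 kcal/mol: a correction of +5.5 kcal/mol. Every vibration keeps some energy even at absolute zero, its zero-point energy; where two molecules join, part of their translation and rotation turns into new vibrations, which add to the product side's zero-point energy. Over all 22,029 computed steps in which two molecules become one, whatever their class, none larger than 28 non-hydrogen atoms, the middle one of the corrections is +4.5 kcal/mol; four in five stay between +3.4 kcal/mol and +5.6 kcal/mol; a step of an unknown class can go by this: add 4.5 kcal/mol to its electronic reaction energy, give or take 1.1 kcal/mol. That margin comes from the classes counted, most of them cycloadditions, and holds less often outside them. Narrowed to this class (648 counted steps) the median correction is +5.0 kcal/mol and four in five fall between +3.4 kcal/mol and +5.7 kcal/mol; the step told here stands inside that range. For a further step of the class: add 5.0 kcal/mol to its electronic reaction energy to obtain the one with zero-point energy; margin 1.6 kcal/mol, as far as that range reaches from the median; the two margins come from how far the corrections scatter; the error of the level itself is in neither. Worked on this step, the rule by the count of molecules gives -29.9 kcal/mol; computed: -28.9 kcal/mol; 1.0 kcal/mol apart, inside the count's margin of 1.1 kcal/mol. With the class's median instead, -34.4 kcal/mol plus 5.0 kcal/mol makes -29.4 kcal/mol, 0.5 kcal/mol away from the computed -28.9 kcal/mol, inside the class's margin of 1.6 kcal/mol; here the class's rule comes nearer.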